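A: The bonds at stake in `O=[C:7]1[CH2:1][CH2:6][C@@H:5]1c1ncco1>>O=[C:7]=[CH:5]c1ncco1.[CH2:1]=[CH2:6]` are four: C5-C6 and C1-C7 break, while C5-C7 and C6-C1 rise to double bonds.

B: Does anything form between atoms that start apart?

A: Nothing does. Every pair of atoms bonded in the products is already bonded in the reactant, so one molecule goes in and two come out.

B: Walk me round the reactant, then. What is it?

A: A cyclobutanone, a four-membered carbocycle carrying one ketone. C7 is the carbonyl carbon, and its ring neighbours are C1 and C5. C1 and C6 are methylene carbons, bonded to each other. C6 is bonded in turn to C5, which carries one hydrogen and the oxazole ring.

B: How is the oxazole attached?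

A: Through its carbon between nitrogen and oxygen. That five-membered ring has no labelled atom and stands outside the bonds that change.

B: And the two fragments?

A: C5-C6 and C1-C7 are opposite edges of the ring as drawn. C1 and C6 leave as ethene, `C=C`. C5 and C7 stay bonded to each other and make up the ketene `O=C=Cc1ncco1`.

B: What does C7 end up with?

A: It keeps its oxygen and is doubly bonded on both sides, to that oxygen and to C5.

B: And C5?

A: It keeps its hydrogen and the oxazole ring. In the reactant it has four different substituents and is the one stereocentre; in the ketene it has three, so the stereocentre is gone.

B: How high is the barrier to breaking C5-C6 and C1-C7?

A: Each number in a solvent rests on single points at the gas-phase geometries, in electronic energy at B3LYP-D3(BJ)/def2-SVP, and is set against the gas phase; the barrier is counted from the minimum at the reactant end of the path; up to 0.5 kcal/mol counts as about the same. The calculation finds a barrier of 44.9 kcal/mol in the gas phase for this fragmentation.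

B: With the conductor-like model, acetonitrile lowers the barrier by 0.6 kcal/mol; toluene lowers it by 0.3 kcal/mol: the second counts as about the same as in the gas phase.

A: With SMD, acetonitrile raises the barrier by 0.4 kcal/mol; toluene raises it by 0.4 kcal/mol: both count as about the same as in the gas phase.

B: Between the conductor-like model and SMD the barrier differs most for acetonitrile: by 1.0 kcal/mol, SMD's being the higher.

A: By charge is meant the IAO charge.

B: The labelled atoms are the ring carbons of the cyclobutanone as drawn, with C7 the carbonyl carbon, C5 the carbon bearing the oxazole ring, and C1 and C6 the methylene carbons; C5-C6 and C1-C7 break, and C5-C7 and C6-C1 rise to double bonds.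

A: At the transition state the labelled atoms bear about as much charge, signs aside, as at the reactant end of the path.

B: Take 100 steps computed alike whose labelled atoms bear about as much charge, signs aside, at the transition state: acetonitrile in the conductor-like model lowers the barrier in 51 of them, leaves it about the same in 33 and raises it in 16; this step is among the 51 with the lower barrier; in SMD acetonitrile leaves this step's barrier about the same.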